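`CC(=O)[N-:1]/[N+:5](C)=[N:8]/C(F)(F)F.FC(F)[C:7]#[CH:6]>>CC(=O)[N:1]1[N:5](C)[N:8](C(F)(F)F)[CH:6]=[C:7]1C(F)F`

`CC(=O)[N-:1]/[N+:5](C)=[N:8]/C(F)(F)F.FC(F)(F)[C:7]#[CH:6]>>CC(=O)[N:1]1[N:5](C)[N:8](C(F)(F)F)[CH:6]=[C:7]1C(F)(F)F`

As drawn, from left to right, either reaction is a 1,3-dipolar cycloaddition of an azimine to an alkyne.

What stays the same in both reactions is the azimine, a chain of three nitrogens. N1 carries an acetyl group and the formal negative charge, the middle nitrogen N5 carries a methyl group and the formal positive charge, and N8, double-bonded to N5, carries a trifluoromethyl group. That group on N8 stands in both reactions and gives neither member its name. The partner is a terminal alkyne each time: C6 holds the hydrogen and C7 holds a fluorinated group.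

The bond changes are shared as well. N8-C6 forms and N1-C7 forms, and no bond breaks outright. N8-N5 drops to a single bond. C6-C7, a triple bond in the alkyne, is a double bond in the product.

The one change is the group on C7. In the difluoromethyl member it is a difluoromethyl group, whose carbon holds two fluorines and a hydrogen; in the trifluoromethyl member it is a trifluoromethyl group, whose carbon holds three fluorines. This group sits directly on C7, a reacting atom at one end of the new N1-C7 bond. Its own carbon stays outside the ring.

Each product is a neutral five-membered ring of N1, N5, N8, C6 and C7, with its three nitrogens in a row.

A gap is called only where it is larger than 1.0 kcal/mol; each structure is optimised at B3LYP-D3(BJ)/def2-SVP, and the harmonic frequencies are computed on it at the same level; the barriers are told at B3LYP-D3(BJ)/def2-SVP, in the gas phase, all of them; the two barriers have one kind of zero: the separated molecules; zero-point-corrected means that the zero-point energy of the harmonic vibrations is added to the electronic energy.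

In electronic energy, the difluoromethyl member has a barrier of 3.6 kcal/mol and the trifluoromethyl member one of 6.4 kcal/mol; the difluoromethyl member's is the lower by 2.8 kcal/mol.

In the zero-point-corrected energy one finds a barrier of 4.5 kcal/mol for the difluoromethyl member and of 7.5 kcal/mol for the trifluoromethyl member; the gap is 3.0 kcal/mol, and the lower barrier is the difluoromethyl member's.

Between electronic energy and the zero-point-corrected energy the two barriers move by +0.9 kcal/mol (the difluoromethyl member) and +1.1 kcal/mol (the trifluoromethyl member): the gap (the trifluoromethyl member's barrier less the difluoromethyl member's) goes from +2.8 kcal/mol to +3.0 kcal/mol and so moves by 0.2 kcal/mol.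

Taking the counted pairs of the class together, 532 pairs of 359 reactions, the median size of a barrier's move is 0.9 kcal/mol, that of a gap's move 0.2 kcal/mol; 0.3 kcal/mol or less holds for eight of ten gaps; where the gap is called in electronic energy, in 355 pairs, the order holds in the zero-point-corrected energy in 342, turns in none and is too close to call in 13; this pair is among those counted.

Should a further pair of this class come up, the gap in electronic energy carries over to the zero-point-corrected energy as it is, within 0.3 kcal/mol in eight cases of ten; a single barrier is another matter: its median move, 0.9 kcal/mol, is at least twice the gap's, 0.2 kcal/mol; how true the harmonic treatment is lies outside these numbers.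

Here the gap moves by 0.2 kcal/mol and so lies within the 0.3 kcal/mol that eight of ten keep; the order of the two holds, with the difluoromethyl member the lower in electronic energy as in the zero-point-corrected energy.

How often such an estimate holds was counted on some computed cases of the class; for further cases it may hold less often.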